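Question: which bonds change, between which atoms, in this step, and what stands at its reacting atoms? In `C/[N+:7]([CH2-:3])=[CH:5]/[C:2](C)=[O:9].Cl[C:1]#[CH:10]>>C[N:7]1[CH2:3][CH:10]=[C:1](Cl)[C@@H:5]1[C:2](C)=[O:9]`, the ylide carbon C5 bears one hydrogen and an acetyl group, built from C2, O9 and a methyl group, and it is doubly bonded to N7. N7 carries a methyl group and the positive formal charge, and C3, also bonded to N7, is a methylene end with the negative formal charge. In the alkyne, C1 bears chlorine and C10 bears hydrogen. As drawn, from left to right, this step is a 1,3-dipolar cycloaddition of an azomethine ylide to an alkyne.

Two bonds form: C5-C1 and C3-C10. C1-C10, a triple bond as drawn in the alkyne, is a double bond in the product `C[C:2](=[O:9])[C@H:5]1[C:1](Cl)=[CH:10][CH2:3][N:7]1C`. The product holds a five-membered ring made of N7, C3, C10, C1 and C5. The two formal charges of the ylide are absent from the product, where N7 has three single bonds. C5 is a stereocentre in the product as drawn, bonded to N7, C1, C2 and hydrogen.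

No structure was relaxed in a solvent model: each such model acts on the gas-phase geometries as they are; each barrier stands above the separated molecules; one level serves throughout, B3LYP-D3(BJ)/def2-SVP, and the energies are electronic. In the gas phase this step's barrier is 2.0 kcal/mol; in a conductor-like polarizable continuum model of acetonitrile it is 4.1 kcal/mol: a change of +2.1 kcal/mol. Taking the 142 counted steps of the class together, the shift of the barrier has +2.6 kcal/mol as its median and +1.8 kcal/mol to +3.2 kcal/mol as the span of eight in ten; this step, itself counted, lies within that span. Where a further step of this class comes in, the barrier in the gas phase plus 2.6 kcal/mol serves as the estimate of the one in the conductor-like model of acetonitrile; the margin on that is 0.8 kcal/mol (so far does the span reach from its median); the margin is on the shift alone, not on how true the continuum model is. With this step's own numbers the rule reads 2.0 kcal/mol plus 2.6 kcal/mol, or 4.6 kcal/mol; in the conductor-like model of acetonitrile the calculation finds 4.1 kcal/mol, a distance of 0.5 kcal/mol, inside the margin; the barrier in the gas phase, left as it is, lies 2.1 kcal/mol from the value computed in the conductor-like model of acetonitrile.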